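`COc1ccc([C:7]#[N+:2][O-:5])cc1.N#C[C:6]#[C:9]C#N`

What happens to the barrier of this ring closure when the 4-methoxyphenyl group on C7 is replaced by the 2-methoxyphenyl group?

The reaction as drawn for the 4-methoxyphenyl member is `COc1ccc([C:7]#[N+:2][O-:5])cc1.N#C[C:6]#[C:9]C#N>>COc1ccc(-[c:7]2[n:2][o:5][c:9](C#N)[c:6]2C#N)cc1`, and the 2-methoxyphenyl member starts from `COc1ccccc1[C:7]#[N+:2][O-:5]`. In both, C7 carries the aryl ring and is bonded to N2, which carries O5. The alkyne carbons C6 and C9 each carry a cyano group. Two bonds form, C7-C6 and O5-C9. The product ring holds five atoms: C7, N2, O5, C9 and C6.

The change lies on the aryl ring. The methoxy group stands neither on C7 nor on an atom next to it. In the 4-methoxyphenyl member it lies opposite the ring carbon that bears C7, and in the 2-methoxyphenyl member it lies on a ring carbon adjacent to that carbon.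

The forecaster reasoned that the alkyne would take electrons from the dipole, and that whatever enriched the dipole would lower the barrier. It reasoned that a methoxy group at either position would push electron density toward C7. The forecaster expected the 2-methoxyphenyl member to suffer an inductive pull from an oxygen held closer to C7. It also expected a mildly stabilizing contact between that oxygen and the cyano group on C6 to offset this pull. The forecaster concluded that the two barriers would come out about the same, with the 4-methoxyphenyl member marginally favored.

What follows is electronic energy at ωB97M-V/def2-TZVP on geometries from B3LYP-D3(BJ)/def2-SVP in the gas phase, with each barrier counted from the separated molecules, wherever nothing else is named. The blind forecast that the two barriers would come out about the same does not hold: the barrier in electronic energy above the separated molecules at ωB97M-V/def2-TZVP//B3LYP-D3(BJ)/def2-SVP in the gas phase for the 2-methoxyphenyl member, 7.2 kcal/mol, is lower than that for the 4-methoxyphenyl member, 8.5 kcal/mol. On the size of the gap, the blind forecast of 0.5 kcal/mol for the gap between the two barriers in electronic energy above the separated molecules at ωB97M-V/def2-TZVP//B3LYP-D3(BJ)/def2-SVP in the gas phase came out 0.8 kcal/mol too small. In the calculation, the barrier in electronic energy above the separated molecules at ωB97M-V/def2-TZVP//B3LYP-D3(BJ)/def2-SVP in the gas phase of the 2-methoxyphenyl member lies 1.3 kcal/mol below that of the 4-methoxyphenyl member.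

Now the transition states. The charges are IAO charges and the bond orders are of Wiberg's kind, in the IAO basis, at B3LYP-D3(BJ)/def2-SVP. The aryl ring hangs on C7. The bond to ask about next is C7-C6, and then O5-C9. The two members are about the same in the C7-C6 distance, the O5-C9 distance, the charge on C7, the charge on O5, the charge on C6 and the charge on C9, all at the transition state. Each member's two forming bonds can then be set against each other. At the transition state of the 4-methoxyphenyl member, O5-C9 and C7-C6 are about equally far along, and at the transition state of the 2-methoxyphenyl member, O5-C9 and C7-C6 are about equally far along. As for the place on the path, the transition state is early in both members.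

The step ends at the ring product, and the reaction energy in electronic energy between the separate, relaxed molecules of the two sides at ωB97M-V/def2-TZVP//B3LYP-D3(BJ)/def2-SVP in the gas phase for the 4-methoxyphenyl member, -83.0 kcal/mol, and that for the 2-methoxyphenyl member, -83.5 kcal/mol, are about the same. Finally, the barrier in electronic energy above the separated molecules at B3LYP-D3(BJ)/def2-SVP in the gas phase for the 4-methoxyphenyl member, 6.3 kcal/mol, is higher than that for the 2-methoxyphenyl member, 4.7 kcal/mol.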